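The question is how high the barrier of the step below stands at each of three levels of theory, and what reaction energy comes with it.

In `C1COC([c:1]2[cH:8][cH:2][cH:5][c:10]([O:6][CH2:9][CH:3]=[CH2:12])[cH:4]2)O1>>C1COC([C:1]2=[CH:8][CH:2]=[CH:5][C:10](=[O:6])[C@@H:4]2[CH2:12][CH:3]=[CH2:9])O1`, the benzene ring of the reactant carries two substituents. C10 bears the ether oxygen O6, and O6 is joined to the methylene carbon C9, which is bonded to C3; C3 is joined by a double bond to the terminal methylene carbon C12. C1 bears the acetal carbon of a five-membered ring with two oxygens. C4, a ring carbon with one hydrogen, stands between C10 and C1, so both substituted ring carbons are its neighbours. In the product, C4 is a saturated ring carbon carrying a hydrogen and the allyl group, and C10 is a ketone carbon. So C4-C12 forms and O6-C9 breaks. C10-O6 rises to a double bond, and so does C9-C3, while C3-C12, C4-C10 and C1-C4 each drop to a single bond.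

As drawn, from left to right, this step is a Claisen-type [3,3]-sigmatropic rearrangement of an allyl vinyl or allyl aryl ether, sulfide or amine.

The saddle point and the minima on both sides were optimised at B3LYP-D3(BJ)/def2-SVP, and at that saddle point the six atoms C4, C10, O6, C9, C3 and C12 form a ring of chair shape. What barrier and reaction energy does this level give, and what do two further levels give on the same structures?

What follows is electronic energy at B3LYP-D3(BJ)/def2-SVP in the gas phase, with each barrier counted from the reactant at its lowest located minimum, wherever nothing else is named. For this step the calculation finds a barrier that comes to 33.0 kcal/mol in electronic energy above the reactant at its lowest located minimum at B3LYP-D3(BJ)/def2-SVP in the gas phase. The two minima are separated by a reaction energy of 9.3 kcal/mol in electronic energy between the reactant and the product, each at its lowest located minimum at B3LYP-D3(BJ)/def2-SVP in the gas phase.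

A single point on those structures comes next, and for the saddle point it yields a barrier that comes to 40.9 kcal/mol in electronic energy above the reactant at its lowest located minimum at M06-2X/6-31G(d)//B3LYP-D3(BJ)/def2-SVP in the gas phase. For the two minima it yields a reaction energy of 10.9 kcal/mol in electronic energy between the reactant and the product, each at its lowest located minimum at M06-2X/6-31G(d)//B3LYP-D3(BJ)/def2-SVP in the gas phase. From B3LYP-D3(BJ)/def2-SVP to M06-2X/6-31G(d)//B3LYP-D3(BJ)/def2-SVP the barrier, counted from the reactant at its lowest located minimum, rises by 7.9 kcal/mol; both barriers are in electronic energy in the gas phase.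

Another single point on the same structures yields, for the saddle point, a barrier that comes to 39.8 kcal/mol in electronic energy above the reactant at its lowest located minimum at ωB97X-D/def2-TZVP//B3LYP-D3(BJ)/def2-SVP in the gas phase. Reactant and product stand apart by a reaction energy of 8.0 kcal/mol in electronic energy between the reactant and the product, each at its lowest located minimum at ωB97X-D/def2-TZVP//B3LYP-D3(BJ)/def2-SVP in the gas phase. From B3LYP-D3(BJ)/def2-SVP to ωB97X-D/def2-TZVP//B3LYP-D3(BJ)/def2-SVP the barrier, counted from the reactant at its lowest located minimum, rises by 6.8 kcal/mol; both barriers are in electronic energy in the gas phase.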